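`N#C[C:7]#[N+:1][O-:9].CC(=O)/[CH:6]=[CH:8]/Cl`

The ring to keep in mind has five atoms at the saddle point, C7, N1, O9, C8 and C6, and the reaction that builds it is `N#C[C:7]#[N+:1][O-:9].CC(=O)/[CH:6]=[CH:8]/Cl>>CC(=O)[C@H:6]1[C:7](C#N)=[N:1][O:9][C@@H:8]1Cl`. Read the left side atom by atom. In the nitrile oxide, C7 carries a cyano group and is triple-bonded to N1; N1 bears the formal plus charge, and O9, bonded to N1, bears the formal minus. So the three-atom chain C7, N1, O9 has a carbon at one end and an oxygen at the other. In the alkene, C6 bears the acetyl group, C8 bears chlorine, each has one hydrogen, and a double bond joins the two.

Now the right side. The ends of the chain meet the alkene carbons: C7 is joined to C6 and O9 to C8. So the oxygen lands on the carbon bearing chlorine, and the chain's carbon lands on the carbon bearing the acetyl group. The opposite pairing is not the one drawn here.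

Bookkeeping for the step: two bonds form, C7-C6 and O9-C8, and no bond breaks as drawn. C7-N1 drops to a double bond. C6-C8 drops to a single bond. N1-O9 is drawn as a single bond on both sides. The formal charges on N1 and O9 are gone in the product as drawn.

Count the product: C6, C7, N1, O9 and C8 make a ring of five atoms. C7 keeps its cyano group, C6 its acetyl group and C8 its chlorine. C6 and C8 are both stereocentres as drawn. In the calculation's transition state the acetyl carbonyl group is s-cis to the reacting C6-C8 double bond, and I leave it at that word.

So how high is this saddle point, and how far does its height differ from one setting to the next?

Energies are electronic, at B3LYP-D3(BJ)/def2-SVP; the barrier is counted from the complex of the two partners; each number in a solvent rests on single points at the gas-phase geometries and is set against the gas phase; 0.5 kcal/mol or less counts as about the same. For this step the calculation gives a barrier of 16.1 kcal/mol in the gas phase. In the conductor-like model acetonitrile lowers the barrier by 1.0 kcal/mol and toluene lowers it by 0.5 kcal/mol: the second counts as about the same as in the gas phase. C8 is the ring carbon that carries both O9 and chlorine in the product as drawn. In SMD acetonitrile lowers the barrier by 1.0 kcal/mol and toluene raises it by 0.1 kcal/mol: the second counts as about the same as in the gas phase. The two continuum models part most for toluene: SMD gives a barrier 0.6 kcal/mol higher than the conductor-like model. Charges are IAO charges. The labelled atoms are C7, N1 and O9 of the nitrile oxide and C6 and C8 of the alkene, where C7-C6 and O9-C8 form, C7-N1 drops to a double bond and C6-C8 drops to a single bond. At the transition state the labelled atoms bear 0.16 e less charge, signs aside, than at the reactant end of the path. Of every 100 steps computed alike whose labelled atoms bear over 0.10 e less charge, signs aside, at the transition state, acetonitrile in the conductor-like model lowers the barrier in 31, leaves it about the same in 35 and raises it in 34: this step is one of the 31 with the lower barrier; in SMD acetonitrile lowers this step's barrier.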